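`[C:7](=[O:1])([NH:8][c:5]1c(C(=O)N)c(N2CCN(C)CC2)cc[cH:3]1)[c:2]1[n:6]n[nH]n1`

Start at the methyl group on the piperazine ring and cross that ring to the nitrogen bonded to the benzene ring. One step round the benzene ring lies the carbon that carries the primary carboxamide, and the following ring carbon is C5, which bears N8. From N8 the chain runs to C7, which holds O1 and joins C2 of the tetrazole ring, where N6 is bonded to C2. You asked: how high is the barrier for turning about C7-N8?

What happens here is a turn around the bond from carbon to nitrogen in an N-aryl amide. Start and end share this drawing, and only the turn about C7-N8 separates them. The geometries and energies are those of OrbMol v2, a neural network potential. The side of O1 is held by C5 in the form it leaves and by H8 in the form it reaches.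

The forecaster read the start as the ordinary amide form, with H8 pointing at the tetrazole, where it touched N6 and reached the oxygen of the primary carboxamide, while the hydrogen on C3 lay against O1. The forecaster judged that these contacts held the whole anilide almost flat and conjugated. At the end, with H8 beside O1, the forecaster saw the contact with N6 lost, the dipoles poorly aligned, and the benzene ring pushed against the tetrazole and forced out of plane. Those lost contacts, the forecaster reasoned, made the change cost well above what a plain anilide paid. For the barrier, the forecaster weighed the breaking of amide resonance: the electron-poor tetrazole on C7 strengthened donation from nitrogen into the carbonyl, the aryl group on N8 competed for that lone pair, and the hydrogen bonds of the start added to the climb. At the transition state, the forecaster pictured the axis giving up its partial double-bond character and stretching towards a single bond to a slightly pyramidal nitrogen.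

Gas-phase electronic energy is meant, counted from the starting form. The computation finds a 16.1 kcal/mol barrier. The path was traced from one initial conformer. The guess of 19.0 kcal/mol for the barrier turned out 2.9 kcal/mol too high. Counted from the start, the final form is 8.2 kcal/mol higher, which leaves a return barrier of 7.9 kcal/mol. On the end minus the start the forecaster offered 8.0 kcal/mol, which is 0.2 kcal/mol too low. The potential was trained to match ωB97M-V in def2-TZVPD.

Now turn from energies to geometry. C7-N8 is 1.42 Å at the saddle, against 1.36 Å in the form it leaves and 1.37 Å in the form it reaches. The guess of 1.44 Å for the axis at the transition state turned out 0.02 Å too long. At the transition state the sum of the three bond angles at N8 comes to about 345°; it is 360° in the form it leaves and 358° in the form it reaches. C7-O1 runs from 1.21 Å in the form it leaves to 1.20 Å in the transition state and to 1.21 Å in the form it reaches. In the form it leaves the torsion angle O1-C7-N8-H8 is about 180°, at the saddle point 112°, in the form it reaches about 25°. The dihedral angle O1-C7-N8-C5 goes from about 0° through -111° at the transition state to about -175°. At the saddle point C5 and H8 straddle the carbonyl plane and lean away from O1. The group joined through C5-N8 turns as well: at the saddle point the departure from flat about C5-N8 comes to about 25°; it is about 15° in the form it leaves and about 35° in the form it reaches. A turn about C7-C2 comes with the motion: in the form it leaves the departure from flat about C7-C2 is about 5°, at the transition state about 5°, in the form it reaches about 55°. Only one of the two ways over the top was followed.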